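Begin with the groups around the reacting atoms, as the drawing shows them: `c1c(cccc1)C(c1ccccc1)(c1ccccc1)[CH:5]=[O:1].c1ccccc1N1N=C2CCCN2[C:9]1.CO>>c1ccc(cc1)C(c1ccccc1)(c1ccccc1)[C@H:5]([O-:1])[c:9]1[n+](nc2CCCn21)-c1ccccc1.CO`. In the substrate, C5 is the aldehyde carbon: it carries one hydrogen, is double-bonded to O1 and is bonded to a carbon that bears three phenyl groups. In the phenyltriazolylidene, C9 carries no hydrogen and stands in the ring between two nitrogens. One of those nitrogens bears a phenyl group, and the other belongs to a second ring as well, the one with three methylene groups. What happens here is an addition of an N-heterocyclic carbene to an aldehyde, with methanol beside the oxygen. The methanol is drawn unchanged on both sides, and none of its atoms carries a label.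

Comparing the two sides of the drawing gives the bond changes. C5-C9 is a new bond, and O1-C5 turns into a single bond. In the product, O1 carries a negative charge, and the ring nitrogen bearing the phenyl group carries a positive one.

How long is the forming bond at the saddle point, and what has become of the carbon-oxygen bond there? The optimised geometries have C5-C9 at 2.12 Å at the saddle, beside a C5-C9 length of 1.52 Å at the product end. For the bonding, the bond orders are Wiberg's, by GFN2-xTB. The calculation yields a C5-C9 bond order of 0.36 at the transition state and an O1-C5 bond order of 1.62.

How much energy does it take to reach that structure, and how does the product compare with the reactants? For the energies, barriers are counted from the path's first minimum, as gas-phase electronic energy; in that minimum the molecules form a single complex. Behind the coordinates and energies stands OrbMol v2, a neural network potential. The potential approximates ωB97M-V/def2-TZVPD. The electronic energies were corrected by a small network taught on like steps at the potential's target DFT level. The calculation puts the step at a barrier that comes to 1.2 kcal/mol. For the step as a whole, there is an energy change of -14.0 kcal/mol between the path's two minima, where the products stay together as one complex. The barrier counts from one arrangement and conformer of the partners, and a lower one is not ruled out. Not drawn is a hydrogen bond at all three points, from a hydroxyl hydrogen of the methanol to O1. One barrier of the step, forward or back, is near the error of the method.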